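`C[C:9](C)([S@+:2]([CH2-:1])[c:5]1ccc([N+](=O)[O-])cc1)[CH3:8]`

Which bonds around H8, C1, C8, C9 and S2 have to be made and broken in `C[C:9](C)([S@+:2]([CH2-:1])[c:5]1ccc([N+](=O)[O-])cc1)[CH3:8]>>O=[N+]([O-])c1cc[c:5]([S:2][CH3:1])cc1.C[C:9](C)=[CH2:8]`?

The step drawn here, read from left to right, is an alpha',beta elimination of a free sulfonium ylide over five centres, the ylide carbon taking the beta hydrogen, giving an alkene and a sulfide.

Look at the left side first, and you see one molecule. Its sulfur, S2, carries a formal positive charge and holds three carbons: C1, the ring carbon C5, and C9, the quaternary carbon of a tert-butyl group. What is C1? It is a methylene carbon with a formal negative charge. The ring is a benzene ring with a nitro group para to C5. C8 is one of the three methyl carbons on C9, and H8 is one of the hydrogens on C8. S2 is drawn as a stereocentre.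

What do you find on the right? Two molecules: methyl para-nitrophenyl sulfide and isobutene.

Now you can name the changes. H8-C1 is the new bond, and it turns C1 into a methyl carbon on sulfur. H8-C8 breaks, and C9-S2 breaks. C8-C9 rises to a double bond, with C8 as the methylene end of the alkene and C9 as the alkene carbon bearing the two remaining methyl groups.

And the formal charges? The positive charge on S2 and the negative charge on C1 are both absent on the right, where S2 is the neutral sulfur of a sulfide and is drawn with no stereocentre.

The class is one in which one molecule becomes two; energies, geometries and harmonic frequencies alike come from B3LYP-D3(BJ)/def2-SVP, gas phase; for both reaction energies the reactant side's energy is taken off the product side's: a difference between the separate, relaxed molecules of the two sides; free energies are for ideal gases at 298.15 K, each species at 1 atm. For this step the calculation gives a reaction energy of -34.7 kcal/mol in electronic energy and of -48.1 kcal/mol in free energy: its correction is -13.4 kcal/mol. One molecule ends as two, so vibration has turned into free motion: the entropy term alone comes to -12.7 kcal/mol; the rest of the correction, -0.7 kcal/mol, is zero-point energy and thermal enthalpy. Over all 8,144 computed steps in which one molecule becomes two, whatever their class, none larger than 24 non-hydrogen atoms, the correction has a median of -15.1 kcal/mol, and four in five lie between -17.1 kcal/mol and -13.3 kcal/mol; where no class is known, take 15.1 kcal/mol off the electronic reaction energy and keep a margin of 2.0 kcal/mol. The margin is too narrow for some kinds of splitting, though, which take off about 18 kcal/mol. Set apart as this class, 50 counted steps show a median correction of -12.9 kcal/mol, with -13.6 kcal/mol to -11.8 kcal/mol for four in five; this step's own correction lies inside that range. To estimate the reaction energy in free energy of a further step of this class, take 12.9 kcal/mol off its electronic reaction energy and allow 1.1 kcal/mol, that range's farthest reach from its median; what the margin covers is the correction's spread, not the error of a reaction energy. For this step the coarser estimate is -49.8 kcal/mol, the computed value -48.1 kcal/mol: 1.7 kcal/mol away, inside the coarser rule's margin of 2.0 kcal/mol. The class's rule, worked likewise: -34.7 kcal/mol less 12.9 kcal/mol gives -47.6 kcal/mol, 0.5 kcal/mol from the computed -48.1 kcal/mol, inside the class's margin of 1.1 kcal/mol; the nearer estimate is the class's.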